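The ring in which the bonds change holds six atoms at the saddle point, in a chair, and the step as drawn names them: `Cc1ccc([C@H:7]([CH:4]=[CH2:1])[O:5][C:6](C)=[CH2:9])cc1>>Cc1ccc(/[CH:7]=[CH:4]/[CH2:1][CH2:9][C:6](C)=[O:5])cc1`.

Which atoms are joined in the reactant? C1 is double-bonded to C4, C4 is bonded to C7, C7 to O5, O5 to C6, and C6 is double-bonded to C9. C1 and C9 are the two open ends of this chain.

Which bonds change on the way to the product? C9-C1 forms as a new bond, and O5-C7 breaks. In the same step C6-O5 rises to a double bond, and C7-C4 rises to a double bond. C9-C6 drops to a single bond, and so does C4-C1.

What kind of step is this? As drawn, from left to right, this step is a Claisen-type [3,3]-sigmatropic rearrangement of an allyl vinyl or allyl aryl ether, sulfide or amine.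

Where do the structures come from? The saddle point and the minima on both sides were optimised at B3LYP-D3(BJ)/def2-SVP, and every other level here is a single point on those structures.

How high is the barrier? Unless something else is named, an energy here is an electronic energy at B3LYP-D3(BJ)/def2-SVP in the gas phase and a barrier is counted from the reactant at its lowest located minimum. The calculation gives the step a barrier that comes to 23.8 kcal/mol in electronic energy above the reactant at its lowest located minimum at B3LYP-D3(BJ)/def2-SVP in the gas phase.

What do the other levels give for this saddle point? A first single point yields a barrier that comes to 25.1 kcal/mol in electronic energy above the reactant at its lowest located minimum at B3LYP/def2-SVP//B3LYP-D3(BJ)/def2-SVP in the gas phase. Beside it stands a barrier that comes to 22.0 kcal/mol in electronic energy above the reactant at its lowest located minimum at B3LYP-D3(BJ)/6-31G(d)//B3LYP-D3(BJ)/def2-SVP in the gas phase. The next level has a barrier that comes to 30.2 kcal/mol in electronic energy above the reactant at its lowest located minimum at M06-2X/6-311+G(d,p)//B3LYP-D3(BJ)/def2-SVP in the gas phase. Its neighbour in the series has a barrier that comes to 30.6 kcal/mol in electronic energy above the reactant at its lowest located minimum at M06-2X/def2-TZVP//B3LYP-D3(BJ)/def2-SVP in the gas phase. The last level in the set yields a barrier that comes to 25.0 kcal/mol in electronic energy above the reactant at its lowest located minimum at PBE0-D3(BJ)/def2-TZVP//B3LYP-D3(BJ)/def2-SVP in the gas phase.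

Where does the product lie against the reactant? The geometry's own level has a reaction energy that comes to -23.1 kcal/mol in electronic energy between the reactant and the product, each at its lowest located minimum at B3LYP-D3(BJ)/def2-SVP in the gas phase. A first single point yields a reaction energy that comes to -24.9 kcal/mol in electronic energy between the reactant and the product, each at its lowest located minimum at B3LYP/def2-SVP//B3LYP-D3(BJ)/def2-SVP in the gas phase. Beside it stands a reaction energy that comes to -24.0 kcal/mol in electronic energy between the reactant and the product, each at its lowest located minimum at B3LYP-D3(BJ)/6-31G(d)//B3LYP-D3(BJ)/def2-SVP in the gas phase. The next level has a reaction energy that comes to -21.1 kcal/mol in electronic energy between the reactant and the product, each at its lowest located minimum at M06-2X/6-311+G(d,p)//B3LYP-D3(BJ)/def2-SVP in the gas phase. Its neighbour in the series has a reaction energy that comes to -20.3 kcal/mol in electronic energy between the reactant and the product, each at its lowest located minimum at M06-2X/def2-TZVP//B3LYP-D3(BJ)/def2-SVP in the gas phase. The last level in the set yields a reaction energy that comes to -24.0 kcal/mol in electronic energy between the reactant and the product, each at its lowest located minimum at PBE0-D3(BJ)/def2-TZVP//B3LYP-D3(BJ)/def2-SVP in the gas phase.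

How far does each barrier stand from the one at the geometry's own level? Taking the levels in the order used above, from B3LYP-D3(BJ)/def2-SVP to B3LYP/def2-SVP//B3LYP-D3(BJ)/def2-SVP the barrier, counted from the reactant at its lowest located minimum, rises by 1.3 kcal/mol; both barriers are in electronic energy in the gas phase. For the second single point, from B3LYP-D3(BJ)/def2-SVP to B3LYP-D3(BJ)/6-31G(d)//B3LYP-D3(BJ)/def2-SVP the barrier, counted from the reactant at its lowest located minimum, falls by 1.8 kcal/mol; both barriers are in electronic energy in the gas phase. For the third, from B3LYP-D3(BJ)/def2-SVP to M06-2X/6-311+G(d,p)//B3LYP-D3(BJ)/def2-SVP the barrier, counted from the reactant at its lowest located minimum, rises by 6.4 kcal/mol; both barriers are in electronic energy in the gas phase. For the fourth, from B3LYP-D3(BJ)/def2-SVP to M06-2X/def2-TZVP//B3LYP-D3(BJ)/def2-SVP the barrier, counted from the reactant at its lowest located minimum, rises by 6.8 kcal/mol; both barriers are in electronic energy in the gas phase. For the fifth, from B3LYP-D3(BJ)/def2-SVP to PBE0-D3(BJ)/def2-TZVP//B3LYP-D3(BJ)/def2-SVP the barrier, counted from the reactant at its lowest located minimum, rises by 1.2 kcal/mol; both barriers are in electronic energy in the gas phase.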